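A: Bonds first. In `Cc1cc(C=O)c[n:5][c:4]1[N:7]=[N+:3]=[N-:8]>>Cc1cc(C=O)c[n:5]2[c:4]1[n:7][n:3][n:8]2`, N5-N8 is the one new bond drawn, and no bond is drawn as breaking.

B: Where do those atoms sit?

A: C4 carries the azide chain through N7, N3 is its middle atom and N8 its end. N5 is the ring nitrogen beside C4, so N5-N8 closes a five-membered ring of N5, C4, N7, N3 and N8, fused to the six-membered ring already present. In the product as drawn, C4-N7 gains double-bond character.

The step drawn here, read from left to right, is an azide-tetrazole ring closure.

B: Where do the structures come from, and what changes from one level to the next?

A: The saddle point and the minima on both sides were optimised at B3LYP-D3(BJ)/def2-SVP. Every other level is a single point on those structures. The level is B3LYP-D3(BJ)/def2-SVP in the gas phase, the energies are given in electronic energy and a barrier is counted from the reactant at its lowest located minimum, unless something else is named.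

B: Then two questions are open. How far does the barrier to closing N5-N8 differ from level to level, and what becomes of the reaction energy? Take the shifts before the barriers, starting with B3LYP/6-31G(d). What does going there do?

A: Going from B3LYP-D3(BJ)/def2-SVP to B3LYP/6-31G(d)//B3LYP-D3(BJ)/def2-SVP, in electronic energy in the gas phase, lowers the barrier, counted from the reactant at its lowest located minimum, by 2.0 kcal/mol.

B: And ωB97X-D/def2-SVP, which keeps the basis set of the optimisation?

A: Going from B3LYP-D3(BJ)/def2-SVP to ωB97X-D/def2-SVP//B3LYP-D3(BJ)/def2-SVP, in electronic energy in the gas phase, raises the barrier, counted from the reactant at its lowest located minimum, by 1.6 kcal/mol.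

B: Now ωB97X-D/6-311+G(d,p), where the basis set is a different one as well?

A: Going from B3LYP-D3(BJ)/def2-SVP to ωB97X-D/6-311+G(d,p)//B3LYP-D3(BJ)/def2-SVP, in electronic energy in the gas phase, moves the barrier, counted from the reactant at its lowest located minimum, by 0.7 kcal/mol: the two values count as about the same.

B: Those are differences. What are the barriers themselves, beginning with the level of the optimisation and then in the same order?

A: Closing N5-N8 costs a 20.0 kcal/mol barrier in electronic energy above the reactant at its lowest located minimum at B3LYP-D3(BJ)/def2-SVP in the gas phase. The next calculation brings an 18.0 kcal/mol barrier in electronic energy above the reactant at its lowest located minimum at B3LYP/6-31G(d)//B3LYP-D3(BJ)/def2-SVP in the gas phase. After it comes a 21.6 kcal/mol barrier in electronic energy above the reactant at its lowest located minimum at ωB97X-D/def2-SVP//B3LYP-D3(BJ)/def2-SVP in the gas phase. The remaining single point gives a 20.7 kcal/mol barrier in electronic energy above the reactant at its lowest located minimum at ωB97X-D/6-311+G(d,p)//B3LYP-D3(BJ)/def2-SVP in the gas phase.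

B: Now the two ends of the step. How do the azide and the fused ring stand to each other at each of these levels, in that same order?

A: The optimisation level has a reaction energy of 1.7 kcal/mol in electronic energy between the reactant and the product, each at its lowest located minimum at B3LYP-D3(BJ)/def2-SVP in the gas phase. Next stands a reaction energy of -1.1 kcal/mol in electronic energy between the reactant and the product, each at its lowest located minimum at B3LYP/6-31G(d)//B3LYP-D3(BJ)/def2-SVP in the gas phase. Then comes a reaction energy of -2.5 kcal/mol in electronic energy between the reactant and the product, each at its lowest located minimum at ωB97X-D/def2-SVP//B3LYP-D3(BJ)/def2-SVP in the gas phase. The series closes with a reaction energy of -3.0 kcal/mol in electronic energy between the reactant and the product, each at its lowest located minimum at ωB97X-D/6-311+G(d,p)//B3LYP-D3(BJ)/def2-SVP in the gas phase.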